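Start with the drawing, the one thing here that needs no trust: `CC[C:5]#[N+:3][O-:7].CC(C)N(C)[C:8]#[N:4]>>CC[c:5]1[n:3][o:7][c:8](N(C)C(C)C)[n:4]1`.

On the left, C5 carries an ethyl group and is joined by a triple bond to N3, which bears the formal positive charge. N3 holds O7, which bears the formal negative charge. In the other reactant, C8 and N4 make up the cyano group: N4 is its terminal atom, and C8 sits on an amine nitrogen that bears a methyl and an isopropyl group. As drawn, from left to right, this step is a 1,3-dipolar cycloaddition of a nitrile oxide to a cyano group.

Two bonds form, C5-N4 and O7-C8, and the labels leave no room for argument over which end meets which. On the right these two bonds close a ring that runs C5, N3, O7, C8, N4. Check the links one by one: C5 keeps N3 and gains N4, O7 keeps N3 and gains C8, and C8 keeps N4. The ethyl group stays on C5, the amine nitrogen stays on C8, and the formal charges are gone. That much is drawing; the rest has to come from the calculation, and its terms need stating. Unless something else is named, barriers are counted from the complex of the two partners and given in electronic energy, in the gas phase, at B3LYP-D3(BJ)/def2-SVP. By bond order is meant the Wiberg bond order in the IAO basis, by charge the IAO charge.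

The pair to watch is C5 and N4, with O7 and C8 beside it. How far apart do these atoms stand on the climb? Once 25% of the stretch of the path in which the bonds change lies behind, the electronic energy at B3LYP-D3(BJ)/def2-SVP in the gas phase has come to 17.4 kcal/mol above the complex of the two partners; C5-N4 measures 2.05 Å (bond order 0.28), O7-C8 measures 2.37 Å (0.17).

A barrier needs a place on the path. Where does the transition state lie? The transition state lies at 26% of the stretch of the path in which the bonds change. How high is it? The calculation finds a 17.5 kcal/mol barrier at B3LYP-D3(BJ)/def2-SVP in the gas phase, in electronic energy, above the complex of the two partners. Beside it stands a 19.0 kcal/mol barrier at ωB97M-V/def2-TZVP//B3LYP-D3(BJ)/def2-SVP in the gas phase, in electronic energy, above the complex of the two partners. How far have the two forming bonds come there? The two forming bonds have made 20% of their change in bond order at the transition state, on average: by that measure (under 40% early, over 60% late) it is early; where it lies on the way, in per cent of the stretch, is another measure.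

Height and position are one matter, sequence another. Do C5-N4 and O7-C8 change together or one after the other? Along the path O7-C8 lags behind C5-N4. Where does each of them reach the midpoint of its change? C5-N4 has made half of its change by 43% of the stretch of the path in which the bonds change, and O7-C8 has made half of its change by 65% of that stretch. The path has a single stage.

Toward the close of the stretch, what do C5-N4 and O7-C8 measure? Once 99% of the stretch of the path in which the bonds change lies behind, the electronic energy at B3LYP-D3(BJ)/def2-SVP in the gas phase has come to 42.2 kcal/mol below the complex of the two partners; C5-N4 measures 1.39 Å (bond order 1.19), O7-C8 measures 1.45 Å (1.02). From the point at 99% of that stretch the energy has 11.3 kcal/mol yet to fall to the minimum at the product end of the path. The path as a whole carries a reaction energy of -53.5 kcal/mol at B3LYP-D3(BJ)/def2-SVP in the gas phase, in electronic energy, between the minima at the two ends of the path.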